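`CC(=O)c1cccc([C:7]2=[CH:4][C:5](=[O:10])[C:1](=[O:6])[O:8]2)c1`

The reactant carries a five-membered ring, and that ring bears an aryl group with an acetyl substituent. C7 carries the aryl group and is joined to O8 and, by a double bond, to C4. C1 stands between O8 and C5 and bears the carbonyl oxygen O6. C5 bears the carbonyl oxygen O10 and is joined to C4. As drawn, the step is `CC(=O)c1cccc([C:7]2=[CH:4][C:5](=[O:10])[C:1](=[O:6])[O:8]2)c1>>CC(=O)c1cccc([C:7]([CH:4]=[C:5]=[O:10])=[O:8])c1.[C-:1]#[O+:6]`. As drawn, from left to right, this step is a loss of carbon monoxide from a furan-2,3-dione to an alpha-oxoketene. Two bonds break, O8-C1 and C1-C5, and C1 leaves with O6 as carbon monoxide. In the drawn product O8-C7 rises to a double bond, C4-C7 drops to a single bond and C5-C4 rises to a double bond.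

The forecaster reasoned that C1-C5 should be the weak point of the ring because a bond between two carbonyl carbons should be long and poor in overlap. It expected the developing ketene to help that cleavage. The forecaster expected O8-C1 to lag behind C1-C5 at the transition state. The path should then run in two stages, carbon-carbon cleavage and then carbon-oxygen cleavage. The transition state should lie roughly midway. The forecaster judged that the two breaking bonds would be partly repaid by the new triple bond of carbon monoxide and by conjugation, and it thought the barrier should follow from that balance.

In the calculation, barriers are counted from the minimum at the reactant end of the path; unless something else is named they are given in electronic energy, in the gas phase, at B3LYP-D3(BJ)/def2-SVP. Throughout, the bond orders are of Wiberg's kind, in the IAO basis and the charges are IAO charges. Take O8-C1 and C1-C5: at 26% of the stretch of the path in which the bonds change the electronic energy at B3LYP-D3(BJ)/def2-SVP in the gas phase is 21.8 kcal/mol above the minimum at the reactant end of the path, with O8-C1 at 1.83 Å (bond order 0.49), C1-C5 at 1.79 Å (0.67). Does C1-C5 change in step with O8-C1, or does one of the two bonds move ahead? The blind forecast that C1-C5 would change before O8-C1 along the path does not hold: along the path C1-C5 lags behind O8-C1. On the same stretch, O8-C1 is half changed at 26% of the stretch of the path in which the bonds change, and C1-C5 is half changed at 43% of that stretch.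

Where does the transition state lie? The transition state comes at 48% of that stretch. As for how far the bonds have come there, the blind forecast that the transition state would be central does not hold: the two breaking bonds have made 67% of their change in bond order at the transition state, on average: by that measure (under 40% early, over 60% late) it is late; where it lies on the way, in per cent of the stretch, is another measure. How many stages does the path have? The blind forecast that the path would run in two stages does not hold: the path runs in one stage. Looking again at O8-C1 and C1-C5, at 49% of the stretch of the path in which the bonds change the electronic energy at B3LYP-D3(BJ)/def2-SVP in the gas phase is 27.7 kcal/mol above the minimum at the reactant end of the path, with O8-C1 at 2.08 Å (bond order 0.24), C1-C5 at 2.08 Å (0.35). The point at 49% of that stretch is not the path's end: its energy stands 9.5 kcal/mol above the minimum at the product end of the path. The step has an 18.2 kcal/mol reaction energy in electronic energy between the minima at the two ends of the path at B3LYP-D3(BJ)/def2-SVP in the gas phase.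

How high is the barrier? The calculation gives a barrier in electronic energy above the minimum at the reactant end of the path at ωB97M-V/def2-TZVP//B3LYP-D3(BJ)/def2-SVP in the gas phase that comes to 27.6 kcal/mol. Beside it stands a barrier in electronic energy above the minimum at the reactant end of the path at B3LYP-D3(BJ)/def2-SVP in the gas phase that comes to 27.7 kcal/mol. The blind forecast of 33.0 kcal/mol for the barrier in electronic energy above the minimum at the reactant end of the path at B3LYP-D3(BJ)/def2-SVP in the gas phase came out 5.3 kcal/mol too high.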